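Bonds to make, bonds to break: read them off this reaction, `C[S:8]C(F)(F)F.Fc1ccc([C:9](=[O:6])[O:3][OH:7])cc1>>C[S@:8](C(F)(F)F)=[O:7].Fc1ccc([C:9]([OH:6])=[O:3])cc1`. Two bonds form, S8-O7 and H7-O6. Two bonds break, O7-H7 and O7-O3. What else changes? Keep those four in mind and look at each partner in turn.

One partner is `C[S:8]C(F)(F)F`, where S8 carries a methyl group and a trifluoromethyl group and nothing else. The other is the peroxy acid `[O:6]=[C:9]([O:3][OH:7])c1ccc(F)cc1`. Its C9 is attached to a six-membered ring with a fluorine at the para position, is doubly bonded to O6 and singly bonded to O3, and the chain runs on through O3 to O7, which holds H7.

Which atom travels between the partners? O7 does. It starts between O3 and H7 and ends on S8 in `C[S@@:8](=[O:7])C(F)(F)F`, where S8 bears three groups: the methyl group, the trifluoromethyl group and O7. You can see that O7 stands in three of the changes: O7-H7 and O7-O3 are lost, and S8-O7 is the new bond.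

And where does H7 go? It ends on O6, the oxygen that began as the doubly bonded one. Now look at `[O:3]=[C:9]([OH:6])c1ccc(F)cc1`: C9 still holds its ring, O6 carries the former H7, and O3 is the doubly bonded oxygen. The double bond has changed partners, then: C9-O6 drops to a single bond and O3-C9 rises to a double bond.

Count the oxygen atoms as a check: three on the peroxy acid at the start, two on the carboxylic acid at the end, one on sulfur. The fluorinated ring and the two groups on sulfur appear nowhere in the list of changing bonds. All six changes belong to one step, with one saddle point on the way. How high is that saddle point?

Energies are electronic, at B3LYP-D3(BJ)/def2-SVP; the barrier is counted from the complex of the two partners; each number in a solvent rests on single points at the gas-phase geometries and is set against the gas phase; 0.5 kcal/mol or less counts as about the same. For this step the calculation gives a barrier of 19.4 kcal/mol in the gas phase. Acetonitrile lowers the barrier by 5.1 kcal/mol in the conductor-like model and lowers it by 2.9 kcal/mol in SMD. Toluene lowers the barrier by 2.7 kcal/mol in the conductor-like model and lowers it by 1.2 kcal/mol in SMD. In the conductor-like model the barrier comes out 2.4 kcal/mol lower in acetonitrile than in toluene. The charges are IAO charges. The named atoms are S8 of the sulfur partner and O3, O6, O7, C9 and H7 of the peroxy acid, and at them S8-O7 and H7-O6 form, O7-H7 and O7-O3 break, O3-C9 rises to a double bond and C9-O6 drops to a single bond. At the transition state the named atoms bear 0.76 e more charge, signs aside, than at the reactant end of the path. Of every 100 steps computed alike whose named atoms bear over 0.10 e more charge, signs aside, at the transition state, acetonitrile in the conductor-like model lowers the barrier in 62, leaves it about the same in 21 and raises it in 17: this step is one of the 62 with the lower barrier; in SMD acetonitrile lowers this step's barrier.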